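Begin with what sits where in `COC[C@@H:3]1[C:5](=O)[C:1](C)=[C:2]1C>>COC/[CH:3]=[C:2](\C)[C:1](C)=[C:5]=O`: C3 carries the methoxymethyl group and a hydrogen, C1 and C2 carry one methyl group each, and C5 is the carbonyl carbon, bonded to both C3 and C1. These four carbons form a four-membered ring.

As drawn, from left to right, this step is an electrocyclic ring opening of a cyclobutenone to a vinylketene.

What has to change? C5-C3 breaks, C5-C1 rises to a double bond, C2-C3 rises to a double bond, and C1-C2 drops to a single bond.

How high should the climb be? The forecaster reasoned that the lone pair on the carbonyl oxygen would assist the breaking bond. It judged that the two methyl groups would do little to the barrier. It expected the methoxymethyl group to rotate outward without penalty. It concluded that this opening should come somewhat easier than that of an unactivated cyclobutene.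

And where should the step end? The forecaster reasoned that losing the ring should release energy, but that a ketene would be less stable than a ketone. It expected these effects to nearly cancel, and it expected the product to end somewhat above the reactant.

A barrier means nothing until its zero is fixed. Barriers are counted from the reactant at its lowest located minimum; unless something else is named they are given in electronic energy, in the gas phase, at ωB97M-V/def2-TZVP//B3LYP-D3(BJ)/def2-SVP.

What, then, does the saddle point cost? The calculation gives a barrier of 31.0 kcal/mol in electronic energy above the reactant at its lowest located minimum at ωB97M-V/def2-TZVP//B3LYP-D3(BJ)/def2-SVP in the gas phase. The blind forecast of 31.0 kcal/mol for the barrier in electronic energy above the reactant at its lowest located minimum at ωB97M-V/def2-TZVP//B3LYP-D3(BJ)/def2-SVP in the gas phase was exactly right, which counts as a hit.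

Does the count depend on where it starts? A second zero is available, and from it the same saddle point carries a barrier of 30.6 kcal/mol in electronic energy above the minimum at the reactant end of the path at ωB97M-V/def2-TZVP//B3LYP-D3(BJ)/def2-SVP in the gas phase.

Does the method matter? The barrier in electronic energy above the reactant at its lowest located minimum in the gas phase, always with the saddle point and the minima on both sides as optimised at B3LYP-D3(BJ)/def2-SVP, comes to 28.2 kcal/mol at B3LYP-D3(BJ)/def2-SVP, 26.6 kcal/mol at B3LYP-D3(BJ)/def2-TZVP, 31.4 kcal/mol at M06-2X/6-31G(d), 31.0 kcal/mol at PBE0-D3(BJ)/def2-SVP and 31.0 kcal/mol at ωB97M-V/def2-TZVP. What does each method do to the figure from the geometry's own method? Set against B3LYP-D3(BJ)/def2-SVP, B3LYP-D3(BJ)/def2-TZVP//B3LYP-D3(BJ)/def2-SVP lowers the barrier, counted from the reactant at its lowest located minimum, by 1.5 kcal/mol, both in electronic energy in the gas phase. Next, set against B3LYP-D3(BJ)/def2-SVP, M06-2X/6-31G(d)//B3LYP-D3(BJ)/def2-SVP raises the barrier, counted from the reactant at its lowest located minimum, by 3.3 kcal/mol, both in electronic energy in the gas phase. The remaining comparison is this: set against B3LYP-D3(BJ)/def2-SVP, PBE0-D3(BJ)/def2-SVP//B3LYP-D3(BJ)/def2-SVP raises the barrier, counted from the reactant at its lowest located minimum, by 2.9 kcal/mol, both in electronic energy in the gas phase.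

Does a surrounding continuum move the saddle point? Going from the gas phase to a conductor-like polarizable continuum model of acetonitrile at B3LYP-D3(BJ)/def2-SVP, in electronic energy, moves the barrier, counted from the reactant at its lowest located minimum, by 1.0 kcal/mol, which counts as about the same, and going from the gas phase to the SMD (solvation model based on density) continuum model of acetonitrile at B3LYP-D3(BJ)/def2-SVP, in electronic energy, raises the barrier, counted from the reactant at its lowest located minimum, by 1.4 kcal/mol. For the second solvent, going from the gas phase to a conductor-like polarizable continuum model of toluene at B3LYP-D3(BJ)/def2-SVP, in electronic energy, moves the barrier, counted from the reactant at its lowest located minimum, by 0.6 kcal/mol, which counts as about the same, and going from the gas phase to the SMD (solvation model based on density) continuum model of toluene at B3LYP-D3(BJ)/def2-SVP, in electronic energy, raises the barrier, counted from the reactant at its lowest located minimum, by 1.1 kcal/mol.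

Where does the step lead? The path ends with a 7.9 kcal/mol reaction energy in electronic energy between the minima at the two ends of the path at ωB97M-V/def2-TZVP//B3LYP-D3(BJ)/def2-SVP in the gas phase. The geometry's own method gives a 7.3 kcal/mol reaction energy in electronic energy between the minima at the two ends of the path at B3LYP-D3(BJ)/def2-SVP in the gas phase. The relaxed molecules show a 5.3 kcal/mol reaction energy in electronic energy between the separate, relaxed molecules of the two sides at ωB97M-V/def2-TZVP//B3LYP-D3(BJ)/def2-SVP in the gas phase. The blind forecast of 5.0 kcal/mol for the reaction energy in electronic energy between the separate, relaxed molecules of the two sides at ωB97M-V/def2-TZVP//B3LYP-D3(BJ)/def2-SVP in the gas phase was 0.3 kcal/mol too low, which counts as a hit.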